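`Fc1ccc([CH2:7]/[CH:3]=[CH:4]\[CH:10]=[CH:9]/[CH:2]=[CH2:1])cc1`

A: In both reactants C7 is the saturated carbon. It holds H7, joins the chain at C3 and carries the group that varies: 4-fluorophenyl in one member, cyclopentyl in the other. The rest is the same chain of three double bonds, ending in the methylene carbon C1.

B: Then the change sits on an atom that loses a bond?

A: Yes. The 4-fluorophenyl reaction is `Fc1ccc([CH2:7]/[CH:3]=[CH:4]\[CH:10]=[CH:9]/[CH:2]=[CH2:1])cc1>>Fc1ccc(/[CH:7]=[CH:3]/[CH:4]=[CH:10]\[CH:9]=[CH:2]/[CH3:1])cc1`, and the cyclopentyl reaction is `C1CCC([CH2:7]/[CH:3]=[CH:4]\[CH:10]=[CH:9]/[CH:2]=[CH2:1])C1>>C1CCC(/[CH:7]=[CH:3]/[CH:4]=[CH:10]\[CH:9]=[CH:2]/[CH3:1])C1`. H7-C7 breaks and H7-C1 forms. Along the chain, C7-C3, C4-C10 and C9-C2 rise to double bonds, while C3-C4, C10-C9 and C2-C1 drop to single bonds.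

B: What would one expect from the structures alone?

A: The forecaster reasoned that the 4-fluorophenyl ring would come into conjugation with the polyene as C7 became planar. It expected that conjugation to stabilise the transition state and the ring to ease the stretching of the breaking bond. The forecaster thought the cyclopentyl group would give C7 only weaker stabilisation. It expected the 4-fluorophenyl member to have the lower barrier, and it guessed a figure for the gap.

B: Which member comes out with which barrier?

A: What follows is electronic energy at ωB97M-V/def2-TZVP on geometries from B3LYP-D3(BJ)/def2-SVP in the gas phase wherever nothing else is named, with each barrier counted from the reactant at its lowest located minimum. The blind forecast that the 4-fluorophenyl member would have the lower barrier holds: the barrier in electronic energy above the reactant at its lowest located minimum at ωB97M-V/def2-TZVP//B3LYP-D3(BJ)/def2-SVP in the gas phase for the 4-fluorophenyl member, 25.2 kcal/mol, is lower than that for the cyclopentyl member, 26.8 kcal/mol.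

B: And the size of the gap?

A: The blind forecast of 3.0 kcal/mol for the gap by which the 4-fluorophenyl member would lie below the other, both barriers taken in electronic energy above the reactant at its lowest located minimum at ωB97M-V/def2-TZVP//B3LYP-D3(BJ)/def2-SVP in the gas phase, came out 1.4 kcal/mol too large, which counts as a hit.

B: State the gap plainly.

A: In the calculation, the barrier in electronic energy above the reactant at its lowest located minimum at ωB97M-V/def2-TZVP//B3LYP-D3(BJ)/def2-SVP in the gas phase of the cyclopentyl member lies 1.6 kcal/mol above that of the 4-fluorophenyl member.

B: Now each transition state. The group stands on C7, so the next thing to ask about is the hydrogen between C7 and C1. Where does H7 sit?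

A: Bond orders are Wiberg bond orders in the IAO basis and charges are IAO charges, at B3LYP-D3(BJ)/def2-SVP. H7-C7 at the transition state of the 4-fluorophenyl member, 1.33 Å, is shorter than H7-C1, 1.41 Å. H7-C7 at the transition state of the cyclopentyl member, 1.35 Å, is shorter than H7-C1, 1.39 Å.

B: How far has each of those two bonds come?

A: H7-C7 and H7-C1 are about equally far along at the transition state of the 4-fluorophenyl member, and H7-C7 and H7-C1 are about equally far along at the transition state of the cyclopentyl member. The transition state is central in both members.

B: Setting the two members side by side, what about the charges on the reacting atoms?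

A: The two members are about the same in the H7-C1 distance, the H7-C7 distance, the charge on H7, the charge on C7 and the charge on C1, all at the transition state.

B: Where does the step end? In both products C7 keeps its group and stands in a double bond to C3, with C1 now a methyl end.

A: The reaction energy in electronic energy between the separate, relaxed molecules of the two sides at ωB97M-V/def2-TZVP//B3LYP-D3(BJ)/def2-SVP in the gas phase for the cyclopentyl member, -2.7 kcal/mol, is higher than that for the 4-fluorophenyl member, -4.7 kcal/mol.

B: And the barriers at the level that supplied the geometries?

A: The barrier in electronic energy above the reactant at its lowest located minimum at B3LYP-D3(BJ)/def2-SVP in the gas phase for the 4-fluorophenyl member, 18.2 kcal/mol, is lower than that for the cyclopentyl member, 20.6 kcal/mol.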